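`C/[C:5]([CH3:6])=[CH:1]/[CH:4]=[N:3]/c1cccc(C(F)(F)F)c1`

A: Start with the reactant. N3 carries an aryl ring with a trifluoromethyl group on it and is double-bonded to C4. C4 is joined to C1, C1 is double-bonded to C5, and C5 bears two methyl groups. One of those methyl groups is C6, which holds H6.

B: And the step as drawn?

A: The step is `C/[C:5]([CH3:6])=[CH:1]/[CH:4]=[N:3]/c1cccc(C(F)(F)F)c1>>C[C:5](=[CH2:6])/[CH:1]=[CH:4]\[NH:3]c1cccc(C(F)(F)F)c1`. H6-C6 breaks and H6-N3 forms. C6-C5 rises to a double bond, C1-C4 rises to a double bond, C5-C1 drops to a single bond and C4-N3 drops to a single bond.

B: How would you name it?

A: The step drawn here, read from left to right, is a [1,5] sigmatropic shift of hydrogen from a methyl group, cis to the imine carbon and facing the lone pair of nitrogen, to the nitrogen of a 1-azadiene, giving a dienamine.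

B: What would one expect from those structures, with no calculation at hand?

A: The forecaster reasoned that the carbon-hydrogen bond of the methyl group was strong and unactivated, which was a mistake, as that bond is allylic and so activated. It thought the aryl ring with its trifluoromethyl group would make the nitrogen lone pair less basic. The forecaster guessed a figure for the barrier from those two points. It reasoned that the hydrogen would move in one stage. It expected H6-C6 and H6-N3 to change together. The transition state should be central.

B: Then let us follow H6 from C6 to N3. What are the terms?

A: Unless the sentence names something else, read every energy as electronic energy at B3LYP-D3(BJ)/def2-SVP in the gas phase and every barrier as measured from the minimum at the reactant end of the path. The charges are IAO charges and the bond orders are of Wiberg's kind, in the IAO basis.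

B: Where does the transition state lie?

A: The transition state is reached at 44% of the stretch of the path in which the bonds change.

B: How do H6-N3 and H6-C6 stand close by?

A: In the calculation, the point at 47% of the stretch of the path in which the bonds change has an electronic energy at B3LYP-D3(BJ)/def2-SVP in the gas phase of 24.9 kcal/mol above the minimum at the reactant end of the path, with 1.27 Å for H6-N3 (bond order 0.50), 1.45 Å for H6-C6 (0.38). Turning to the saddle point, the blind forecast that the transition state would be central holds: at the transition state the two forming and breaking bonds stand, on average, at 52% of their change in bond order; under 40% counts as early and over 60% as late, so it is central; the per cent of the stretch measures something else, the place on the way.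

B: And the sequence of H6-C6 and H6-N3?

A: H6-N3 is half changed at 44% of the stretch of the path in which the bonds change, and H6-C6 is half changed at 43% of that stretch. The blind forecast that the two bonds would change together along the path is left without a verdict here.

B: What shape has the path as a whole?

A: The forecast that the path would run in one stage holds: the path has a single stage.

B: How high is the summit?

A: One computed figure is a 29.1 kcal/mol barrier above the minimum at the reactant end of the path, in electronic energy at ωB97M-V/def2-TZVP//B3LYP-D3(BJ)/def2-SVP in the gas phase. The second is a 25.2 kcal/mol barrier above the minimum at the reactant end of the path, in electronic energy at B3LYP-D3(BJ)/def2-SVP in the gas phase. The blind forecast of 32.0 kcal/mol for the barrier in electronic energy above the minimum at the reactant end of the path at B3LYP-D3(BJ)/def2-SVP in the gas phase proved 6.8 kcal/mol too high.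

B: Now H6-N3 and H6-C6 on the way down. What is there to see at C6?

A: On the computed path, the point at 96% of the stretch of the path in which the bonds change has an electronic energy at B3LYP-D3(BJ)/def2-SVP in the gas phase of 9.2 kcal/mol above the minimum at the reactant end of the path, with 1.02 Å for H6-N3 (bond order 0.82), 1.93 Å for H6-C6 (0.06). The path goes on beyond the point at 96% of that stretch: the energy there is still 7.6 kcal/mol above the minimum at the product end of the path. The calculation gives a 1.6 kcal/mol reaction energy between the minima at the two ends of the path, in electronic energy at B3LYP-D3(BJ)/def2-SVP in the gas phase.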